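In `COC1=[CH:1][C@:6]2(CO)[N:10]=[N:9][C@H:3]1[N:5]=[N:4]2>>COc1[cH:3][n:9][n:10][c:6](CO)[cH:1]1.[N:5]#[N:4]`, a hydroxymethyl group sits on C6 and a hydrogen on C3, and the ring carbon next to C3 bears a methoxy group. As drawn, from left to right, this step is a retro-Diels-Alder loss of dinitrogen from the bicyclic adduct of an azine and an alkyne. The reactant `COC1=[CH:1][C@:6]2(CO)[N:10]=[N:9][C@H:3]1[N:5]=[N:4]2` is a bicycle with C3 and C6 as its bridgeheads. Three bridges of two atoms each join them: N4 and N5, N9 and N10, and C1 with the methoxy-bearing carbon. Each bridge is drawn with a double bond. Two molecules stand on the product side. The larger, `COc1[cH:3][n:9][n:10][c:6](CO)[cH:1]1`, is a pyridazine, a six-membered ring with two adjacent nitrogens. These nitrogens are N9 and N10, and C1, C3, C6 and the methoxy-bearing carbon complete the ring. The other, `[N:5]#[N:4]`, is dinitrogen, formed from N4 and N5 with a triple bond drawn between them. Two bonds are gone: C6-N4 and N5-C3. No pair of atoms is bonded on the product side that was unbonded in the reactant. C6-N10, C3-N9, N9-N10 and C6-C1 are all present in the bicycle and are drawn as ring bonds of the pyridazine. The two levels differ in how the energy is computed, not in the structures: the geometries are those of B3LYP-D3(BJ)/def2-SVP; reaction energies are differences between the separate, relaxed molecules of the two sides; electronic energies in the gas phase are used throughout. The reaction energy of this step is -65.3 kcal/mol at M06-2X/def2-TZVP, -63.2 kcal/mol at ωB97M-V/def2-TZVP, a shift of +2.1 kcal/mol. Among the 54 steps counted for this class, the median shift is +2.0 kcal/mol, with eight of ten between +1.7 kcal/mol and +2.2 kcal/mol; this step is among those counted and lies inside that span. For a further step of this class, the reaction energy at ωB97M-V/def2-TZVP is estimated as the one at M06-2X/def2-TZVP plus 2.0 kcal/mol; 0.3 kcal/mol is the margin (how far that span reaches from its median); that margin is on the change of level alone. This step by the rule: -65.3 kcal/mol plus 2.0 kcal/mol comes to -63.3 kcal/mol; the value computed at ωB97M-V/def2-TZVP is -63.2 kcal/mol, a gap of 0.1 kcal/mol, inside the margin; taken over unchanged, the value at M06-2X/def2-TZVP would lie 2.1 kcal/mol from the one at ωB97M-V/def2-TZVP.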